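`OC[C@@H]1[C@@H](O)[C@@H]([C@H]([C@@H](O1)[O:3][C@H:5]1[C@@H:2]([C@H:13]([C@@H:7]([O:1][C@@H:4]1[CH2:12][OH:6])[CH2:10]C(/C=C/c1ccccc1)=[O:11])[OH:8])[OH:9])O)O`

Look first at what hangs on the ring: a second sugar joined through O3 on C5, a hydroxymethyl arm through C12 on C4, the hydroxyls O8 on C13 and O9 on C2, and on C7 a chain that runs through C10 to the ketone oxygen O11 and ends in a phenyl ring. Those groups set the scene for your question: what does this ring pay to leave its chair? Here is the molecule: `OC[C@@H]1[C@@H](O)[C@@H]([C@H]([C@@H](O1)[O:3][C@H:5]1[C@@H:2]([C@H:13]([C@@H:7]([O:1][C@@H:4]1[CH2:12][OH:6])[CH2:10]C(/C=C/c1ccccc1)=[O:11])[OH:8])[OH:9])O)O`. The moving part is the ring itself, C7-C13-C2-C5-C4-O1, closed by the bond from O1 back to C7. What happens here is a tetrahydropyran ring passing out of its chair. C10 on C7 is equatorial, O8 on C13 is equatorial, O9 on C2 is equatorial, O3 on C5 is equatorial and C12 on C4 is equatorial in the starting chair. The neural network potential OrbMol v2 gave the coordinates and energies.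

The forecaster began from the ring in its most comfortable form and reasoned that any departure had to cost energy, taking a plain oxygen ring, which climbs to a half-chair-like crest and settles in a twist-boat, as the yardstick. Along that crest, it judged, the torsions around C13-C2, C2-C5 and C5-C4 had to flatten, pushing O8, O9, O3 and C12 toward eclipsing, with the worst of it at C5, where the large sugar sat beside the hydroxymethyl arm on C4. It also weighed the chain of hydroxyl contacts around the ring and supposed that the contact from the C12 hydroxyl to O3 or the second sugar would stretch or break near the crest. The end point, it thought, could win some of this back, as a twist-boat brought groups on one face together and let a hydroxyl such as O8 or O9 reach O11 or the second sugar's oxygens. The C10 arm was free to swing out of the way, and C7 carried carbon, so the forecaster saw no electronic preference resisting the change. It settled on a barrier slightly above the plain ring's and an end point at the upper edge of the plain ring's range.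

The scale is gas-phase electronic energy, from the first minimum, except where stated. The path crosses a barrier of 8.1 kcal/mol in electronic energy. The path was traced from one starting conformer. On the barrier in electronic energy the forecaster gave 10.5 kcal/mol, which is 2.4 kcal/mol too high. Thermal terms give a free energy barrier of 8.6 kcal/mol at 298 K (low modes after Grimme). The potential was built to copy ωB97M-V in def2-TZVPD. The step ends 4.9 kcal/mol above its start in electronic energy. On the end minus the start in electronic energy the forecaster offered 5.5 kcal/mol, which is 0.6 kcal/mol too high. The free energy of the step at 298 K comes to 5.6 kcal/mol. The path also holds a barrier of 3.2 kcal/mol in electronic energy for the way back. From the chair the ring moves to a boat-like form. The total pucker of the ring is 0.57 Å in the chair, 0.55 Å at the transition state and 0.71 Å in the boat-like form. Now follow H6, on the C12 hydroxyl, and the ketone oxygen O11. In the chair H6···O11 is 3.4 Å, at the saddle point 2.4 Å, in the boat-like form 1.9 Å. This is the first leg of a ring inversion; the way on to the other chair was not computed.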